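`[BH3-:3][NH3+:6].c1coc([N:4]=[CH2:5])c1`

Take H6-N4, H3-C5, H6-N6 and B3-H3 in `[BH3-:3][NH3+:6].c1coc([N:4]=[CH2:5])c1>>[BH2:3][NH2:6].c1coc([NH:4][CH3:5])c1`: which of these bonds are made and which are broken? The step drawn here, read from left to right, is a transfer of two hydrogens from an amine borane to an imine. You have two molecules on the left. The amine borane `[BH3-:3][NH3+:6]` joins B3, drawn with a formal minus charge, to N6, drawn with a formal plus charge, and each of these atoms carries three hydrogens. The imine `[CH2:5]=[N:4]c1ccco1` has N4 doubly bonded to the methylene carbon C5, and N4 is bonded to a carbon of a five-membered ring with one oxygen, next to that oxygen. Where does each hydrogen go? B3-H3 breaks and H3-C5 forms; H6-N6 breaks and H6-N4 forms. What is new on the right? C5-N4 drops to a single bond, N4 now bears the former H6, and C5 is a methyl carbon. B3 and N6 each bear two hydrogens and no formal charge. Barriers from the separated molecules, in electronic energy, in the gas phase, on geometries optimised at B3LYP-D3(BJ)/def2-SVP. +4.3 kcal/mol: by so much this step's barrier moves from B3LYP-D3(BJ)/def2-SVP, 2.0 kcal/mol, to B3LYP-D3(BJ)/def2-TZVP, 6.3 kcal/mol. The median move among 122 steps of its class computed alike is +4.6 kcal/mol; eight of ten moves range from +4.1 kcal/mol to +5.8 kcal/mol: this step lies inside that span. On a next step computed alike the B3LYP-D3(BJ)/def2-SVP barrier and the class's median together estimate the barrier that B3LYP-D3(BJ)/def2-TZVP would give, allowance 1.2 kcal/mol: for eight of ten or more of the counted steps the allowance was enough. The bare distance between this step's two barriers is 4.3 kcal/mol; the class's median added gives a sum of 6.6 kcal/mol, 0.3 kcal/mol away: within the allowance. This step is one of the 122 steps counted.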